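On the board we write what the forecaster sees, and nothing more: `Fc1ccc([C:3]([CH:4]=[CH2:8])=[CH2:5])cc1.FC(F)[CH:7]=[O:6]>>Fc1ccc([C:3]2=[CH:4][CH2:8][O:6][C@H:7](C(F)F)[CH2:5]2)cc1`. The forecaster's first thought was that the aryl group on C3 should push electron density toward C5, so C5 would be the nucleophilic end and would attack C7. The step drawn here, read from left to right, is a hetero-Diels-Alder reaction of a diene with a heterodienophile. Partner A is `[CH2:8]=[CH:4][C:3](=[CH2:5])c1ccc(F)cc1`, which bears C3, C4, C5 and C8, and partner B is `[O:6]=[CH:7]C(F)F`, which bears O6 and C7.

Let us read the drawing slowly before we go on. C5 and C8 are the two methylene ends of partner A, C4 carries one hydrogen, and the fluorophenyl ring hangs on C3. In partner B, C7 is the aldehyde carbon, it bears the difluoromethyl group, and O6 is its oxygen. Two bonds form, C5-C7 and C8-O6. C3-C4 rises to a double bond, and C3-C5, C4-C8 and C7-O6 drop to single bonds. In the drawn product C3, C4, C8, O6, C7 and C5 make up a six-membered ring, and C7 is now a stereocentre.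

Back to the forecaster. The forecaster reasoned that the difluoromethyl group should make C7 a better acceptor by lowering the empty orbital of the carbonyl. The forecaster expected C5-C7 to be the tighter contact at the transition state and C8-O6 the looser one, since oxygen should be reluctant to bond until charge transfer has advanced. The forecaster concluded that bond formation overall would be intermediate, and that the transition state would therefore be central. For the barrier, the forecaster judged that the electronic hurdle should be eased by the activation of both partners. It reasoned that free energy would add a penalty for the translational and rotational freedom lost when two molecules become one.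

Now we leave the forecast and go to the saddle point itself. The reacting atoms form a ring of six atoms, and this path is the endo one. The optimised structure has a single imaginary frequency of 513i cm-1. We begin with the new carbon-carbon contact, and there the calculation has C5-C7 at 1.97 Å at the transition state. The forecast of 2.05 Å for C5-C7 came out 0.08 Å too long, which counts as a hit. The new carbon-oxygen contact comes in at C8-O6 at 2.18 Å. The forecast of 2.50 Å for C8-O6 came out 0.32 Å too long. To give those two distances a scale, we write beside them C5-C7 at 1.53 Å at the product end of the path and C8-O6 at 1.41 Å.

How far have the bonds come at the saddle point? The charges are IAO charges and the bond orders are of Wiberg's kind, in the IAO basis, at B3LYP-D3(BJ)/def2-SVP. For the two new bonds we write down C5-C7 with a bond order of 0.49 at the transition state and C8-O6 with a bond order of 0.27. Along the carbon chain of partner A stand C5-C3 with a bond order of 1.35, C3-C4 with a bond order of 1.32 and C4-C8 with a bond order of 1.58. The carbonyl of partner B has C7-O6 with a bond order of 1.46. Set against the two ends of the path, C5-C7 stands at 50% of its change in bond order, and C8-O6 stands at 28% of its change in bond order. On average the two forming bonds stand at 39% of their change in bond order. The blind forecast that the transition state would be central does not hold: the transition state is early.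

We look next at the motion that carries the system across the saddle. Of the stretching of the two forming bonds in the imaginary mode, C5-C7 makes up 74%. Along the path the bonds change in one stage.

Which orbitals face each other across the two partners? On one side we have the HOMO of partner A at -6.3 eV at B3LYP-D3(BJ)/def2-SVP, and on the other the LUMO of partner B at -1.9 eV at B3LYP-D3(BJ)/def2-SVP. The opposite pairing has to be checked as well, and the gap from the HOMO of partner B to the LUMO of partner A at B3LYP-D3(BJ)/def2-SVP, 6.6 eV, is larger than the gap from the HOMO of partner A to the LUMO of partner B at B3LYP-D3(BJ)/def2-SVP, 4.3 eV.

Energies come next on the board, and we fix our convention: energies are given in free energy (harmonic, 1 M) at ωB97M-V/def2-TZVP//B3LYP-D3(BJ)/def2-SVP in the gas phase and a barrier is counted from the separated molecules, unless something else is named. We start with the bill for reshaping the two partners, set against what they get back from each other. The 21.5 kcal/mol of electronic energy to distort partner A, the 14.7 kcal/mol of electronic energy to distort partner B and the electronic interaction energy of -26.1 kcal/mol between them add up to the barrier of 10.1 kcal/mol in electronic energy above the separated molecules at B3LYP-D3(BJ)/def2-SVP in the gas phase. Across the step as a whole, from one side of the arrow to the other, we have a reaction energy that comes to -18.0 kcal/mol between the separate, relaxed molecules of the two sides, in free energy (harmonic, 1 M) at ωB97M-V/def2-TZVP//B3LYP-D3(BJ)/def2-SVP in the gas phase.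

That leaves the climb itself, in free energy, which we write out level by level. With the saddle point and the minima on both sides kept as optimised at B3LYP-D3(BJ)/def2-SVP, the barrier in free energy (harmonic, 1 M) above the separated molecules in the gas phase comes to 23.8 kcal/mol at B3LYP-D3(BJ)/def2-SVP, 28.3 kcal/mol at B3LYP-D3(BJ)/def2-TZVP, 21.9 kcal/mol at PBE0-D3(BJ)/def2-SVP, 25.2 kcal/mol at PBE0-D3(BJ)/def2-TZVP and 30.5 kcal/mol at ωB97M-V/def2-TZVP. The blind forecast of 28.0 kcal/mol for the barrier in free energy (harmonic, 1 M) above the separated molecules at ωB97M-V/def2-TZVP//B3LYP-D3(BJ)/def2-SVP in the gas phase came out 2.5 kcal/mol too low.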